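Student: In `[H]/N=C/C(O)NC`, two hydrogens move and `CNC(=O)CN` comes out; which one goes first, and how high is the barrier?

Start with the groups as drawn, using the labelled reaction `[H]/[N:1]=[CH:3]/[CH:6](NC)[OH:4]>>CN[C:6](=[O:4])[CH2:3][NH2:1]`. C6 carries four things: the hydroxyl oxygen O4 with its hydrogen H4, a methylamino group, the hydrogen H6, and the neighbouring carbon C3. C3 is the carbon of an imine and is doubly bonded to N1, which bears one hydrogen of its own. In the product C6 is the carbonyl carbon of an amide, C3 is a methylene carbon, and N1 belongs to an amino group. Four bonds to hydrogen have to change. O4-H4 breaks and N1-H4 forms, which carries H4 from oxygen to nitrogen. C6-H6 breaks and C3-H6 forms, which carries H6 from one carbon to its neighbour. Alongside, C6-O4 rises to a double bond and C3-N1 drops to a single bond. At the transition state the reacting atoms form a ring of six atoms.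

What would one expect from the structures alone? A forecaster who saw no number reasoned that H4 would travel as a proton and H6 as a hydride. It reasoned that the transfer from oxygen to the lone pair on N1 should be the cheap motion. The forecaster argued that N1 would then take on positive character, so that C3 should pull on the hydride. It thought that O4 would become alkoxide-like and should push electron density towards the bond from C6 to H6. The forecaster concluded that the hydride shift should come after the proton transfer, and it pictured the path as running in two stages. It expected the shift between neighbouring carbons to be costly and to set the barrier, which it guessed accordingly. The forecaster judged that a product much more stable than the reactant should keep the saddle point from coming late, and that it would lie in the middle of the bond changes.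

Now follow the path itself. Two conventions are needed: the bond orders are of Wiberg's kind, in the IAO basis and the charges are IAO charges, and energies are given in electronic energy at B3LYP-D3(BJ)/def2-SVP in the gas phase, unless something else is named, and a barrier is counted from the minimum at the reactant end of the path.

Look at where the two hydrogens stand near the reactant end: at 2% of the stretch of the path in which the bonds change the electronic energy at B3LYP-D3(BJ)/def2-SVP in the gas phase is 6.1 kcal/mol above the minimum at the reactant end of the path, with C3-H6 at 2.07 Å (bond order 0.01), N1-H4 at 1.65 Å (0.15), C6-H6 at 1.14 Å (0.87), O4-H4 at 0.98 Å (0.72).

The next thing to watch is H4 between its two heteroatoms, and H6 between its two carbons, at the top of the profile: at 51% of that stretch the energy is 31.7 kcal/mol, with C3-H6 at 1.79 Å (bond order 0.18), N1-H4 at 1.06 Å (0.76), C6-H6 at 1.24 Å (0.64), O4-H4 at 1.79 Å (0.12).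

That top is the saddle point, and the calculation gives a barrier of 31.7 kcal/mol in electronic energy above the minimum at the reactant end of the path at B3LYP-D3(BJ)/def2-SVP in the gas phase. On the same geometries the second method yields a barrier of 34.7 kcal/mol in electronic energy above the minimum at the reactant end of the path at ωB97M-V/def2-TZVP//B3LYP-D3(BJ)/def2-SVP in the gas phase. Regarding the height, the blind forecast of 40.0 kcal/mol for the barrier in electronic energy above the minimum at the reactant end of the path at B3LYP-D3(BJ)/def2-SVP in the gas phase came out 8.3 kcal/mol too high.

Where on the path does the saddle point lie? The blind forecast that the transition state would be central holds: judged by how far the bond changes have come, the transition state is central.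

Your question about the sequence comes next. For H4 itself, along the path O4-H4 and N1-H4 change together. Between the two hydrogens, the blind forecast that O4-H4 would change before C3-H6 along the path holds: along the path C3-H6 lags behind O4-H4.

That leaves the shape of the path. The forecast that the path would run in two stages does not hold: along the path the bonds change in one stage.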